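In `O=C[CH:1]([OH:4])[CH:7]=[O:9]` the carbon C1 carries a hydroxyl group, O4 with its hydrogen H4, and two aldehyde groups. One of these aldehyde groups is unlabelled and appears again in the product. The other is C7 with its hydrogen H7 and its oxygen O9. The hydroxyl hydrogen and the aldehyde hydrogen are thus held on neighbouring positions of one small chain.

The products are `[C-:7]#[O+:9]`, `[H][H]` and `O=C[CH:1]=[O:4]`. To reach them, C1-C7 breaks, C7-H7 breaks and O4-H4 breaks, while H4-H7 forms. O4-C1 rises to a double bond, which gives the second carbonyl group of the dialdehyde product. C7-O9 rises to a triple bond, and C7 and O9 leave as carbon monoxide.

At the transition state H4, H7, C7, C1 and O4 form a five-membered ring; O9 is attached to it from outside.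

What is open? How is the change of the four bonds spread along the path, where does the transition state lie, and how high is the barrier?

Two conventions are needed for what comes next. On energies, barriers are counted from the minimum at the reactant end of the path; unless something else is named they are given in electronic energy, in the gas phase, at B3LYP-D3(BJ)/def2-SVP. On the bonds, bond orders are Wiberg bond orders in the IAO basis.

The walk starts at the reactant end of the stretch, where the thing to look at is the distance between the two hydrogens and the length of the bond that holds the aldehyde carbon to the chain. In the calculation, 4% into the stretch of the path in which the bonds change, the electronic energy at B3LYP-D3(BJ)/def2-SVP in the gas phase stands at 29.5 kcal/mol above the minimum at the reactant end of the path; H4-H7 is 1.67 Å long (bond order 0.02), C7-H7 is 1.14 Å long (0.87), O4-H4 is 0.97 Å long (0.83), C1-C7 is 1.88 Å long (0.74).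

Does the path pass through any resting place between its two ends? According to the computed profile, the path has a single stage.

Where on this path does each bond reach the midpoint of its change? For the carbon-carbon bond, C1-C7 is half changed at 43% of the stretch of the path in which the bonds change, and for the aldehyde hydrogen, C7-H7 is half changed at 44% of that stretch. For the hydroxyl hydrogen, O4-H4 is half changed at 47% of that stretch, and for the new bond between the hydrogens, H4-H7 is half changed at 49% of that stretch.

Where is the top of the path? On the computed path the transition state comes at 50% of that stretch, and judged by how far the bond changes have come, the transition state is central.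

How high is that top? The climb from the reactant is a barrier in electronic energy above the minimum at the reactant end of the path at B3LYP-D3(BJ)/def2-SVP in the gas phase that comes to 65.7 kcal/mol. A single-point energy on the same geometry yields a barrier in electronic energy above the minimum at the reactant end of the path at ωB97M-V/def2-TZVP//B3LYP-D3(BJ)/def2-SVP in the gas phase that comes to 70.4 kcal/mol.

What remains is the product end of the stretch. There the things to look at are the hydrogen molecule, its distance from C7 and O4, and the separation of the carbon monoxide carbon from C1. At that end, 97% into the stretch of the path in which the bonds change, the electronic energy at B3LYP-D3(BJ)/def2-SVP in the gas phase stands at 49.9 kcal/mol above the minimum at the reactant end of the path; H4-H7 is 0.77 Å long (bond order 0.94), C7-H7 is 2.40 Å long (0.02), O4-H4 is 1.99 Å long (0.03), C1-C7 is 2.33 Å long (0.11).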